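What stands on the reacting atoms of `Br[C:5](/[CH:6]=[CH:4]/CCC[CH:7]=[CH2:8])=[CH2:1]>>Br[C:5]1=[CH:6][C@@H:4]2CCC[C@H:7]2[CH2:8][CH2:1]1`? Bromine stands on C5, an inner carbon of the chain C1, C5, C6, C4. C1 is a methylene end. C4 carries a chain of three methylene groups, and C7 holds the far end of that chain and a double bond to the methylene end C8. Two bonds form, C4-C7 and C1-C8. C6-C5 rises to a double bond, while C4-C6, C5-C1 and C7-C8 drop to single bonds. The product as drawn has a five-membered ring fused to a six-membered ring, with the bromine on the double bond of the six-membered ring. As drawn, from left to right, this step is an intramolecular Diels-Alder reaction. The transition state in question has a trans ring fusion.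

How high should the barrier be, from the structures alone? The forecaster reasoned that the bromine on an inner diene carbon would only mildly perturb the diene. It reasoned that the plain terminal alkene would bring no electronic acceleration. The forecaster expected the reactant's lowest conformer to be extended, and it reasoned that folding for the cyclisation would cost energy. It thought that the three-carbon tether would add bending at the transition state. The forecaster concluded that the barrier should stand somewhat above that of a simple intermolecular case. It reasoned that turning pi bonds into sigma bonds should release a large amount of energy. It expected the new five-membered ring and the trans junction to temper that release.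

What does "the barrier" mean, though? One saddle point can be quoted as several numbers, all correct, and a convention has to come before any of them. What follows is electronic energy at ωB97M-V/def2-TZVP on geometries from B3LYP-D3(BJ)/def2-SVP in the gas phase, with each barrier counted from the reactant at its lowest located minimum, wherever nothing else is named. The climb to the saddle point comes out as a barrier of 27.6 kcal/mol in electronic energy above the reactant at its lowest located minimum at ωB97M-V/def2-TZVP//B3LYP-D3(BJ)/def2-SVP in the gas phase. The blind forecast of 29.0 kcal/mol for the barrier in electronic energy above the reactant at its lowest located minimum at ωB97M-V/def2-TZVP//B3LYP-D3(BJ)/def2-SVP in the gas phase proved 1.4 kcal/mol too high, which counts as a hit.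

Does that figure survive a change of method on fixed structures? One set of structures, the saddle point and the minima on both sides as optimised at B3LYP-D3(BJ)/def2-SVP, gives a barrier in electronic energy above the reactant at its lowest located minimum in the gas phase of 22.9 kcal/mol at B3LYP-D3(BJ)/def2-SVP, 28.2 kcal/mol at B3LYP/6-31G(d), 22.1 kcal/mol at B3LYP-D3(BJ)/6-31G(d), 20.5 kcal/mol at PBE0-D3(BJ)/def2-SVP and 27.6 kcal/mol at ωB97M-V/def2-TZVP. How far does each level stand from the one that made the geometries? From B3LYP-D3(BJ)/def2-SVP to B3LYP/6-31G(d)//B3LYP-D3(BJ)/def2-SVP the barrier, counted from the reactant at its lowest located minimum, rises by 5.3 kcal/mol; both barriers are in electronic energy in the gas phase. Does the next comparison look the same? From B3LYP-D3(BJ)/def2-SVP to B3LYP-D3(BJ)/6-31G(d)//B3LYP-D3(BJ)/def2-SVP the barrier, counted from the reactant at its lowest located minimum, moves by 0.8 kcal/mol: the two values count as about the same; both barriers are in electronic energy in the gas phase. One comparison remains, and from B3LYP-D3(BJ)/def2-SVP to PBE0-D3(BJ)/def2-SVP//B3LYP-D3(BJ)/def2-SVP the barrier, counted from the reactant at its lowest located minimum, falls by 2.4 kcal/mol; both barriers are in electronic energy in the gas phase.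

Where does the step lead? The path ends with a -40.2 kcal/mol reaction energy in electronic energy between the minima at the two ends of the path at ωB97M-V/def2-TZVP//B3LYP-D3(BJ)/def2-SVP in the gas phase. The level of the geometries gives a -37.1 kcal/mol reaction energy in electronic energy between the minima at the two ends of the path at B3LYP-D3(BJ)/def2-SVP in the gas phase. The step also has a -37.0 kcal/mol reaction energy in electronic energy between the reactant and the product, each at its lowest located minimum at ωB97M-V/def2-TZVP//B3LYP-D3(BJ)/def2-SVP in the gas phase. The blind forecast of -33.0 kcal/mol for the reaction energy in electronic energy between the reactant and the product, each at its lowest located minimum at ωB97M-V/def2-TZVP//B3LYP-D3(BJ)/def2-SVP in the gas phase proved 4.0 kcal/mol too high.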